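Look at the groups in this step: `C[C:7](C)([CH2:4]O)[CH2:3][CH:1]=O>>C[C:7](C)=[CH2:3].O=[CH:1][CH2:4]O`. A class means here the same pattern of bonds that form, break or change their order, between the same elements; its members are steps of two public data sets, computed anew. Start with what you can read off the left-hand side. What sits at the reacting atoms? C7 has four carbon neighbours: two methyl groups, C4 and C3. It bears no hydrogen. C4 is a methylene carbon that carries a hydroxyl group. C3 is a methylene carbon too, and it links C7 to C1. C1 is the aldehyde carbon, with its hydrogen and its carbonyl oxygen. You are looking at an open-chain hydroxy aldehyde, with no ring anywhere in the drawing.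

Which bonds change? Two bonds break: C7-C4 and C3-C1. One bond forms: C4-C1. C7-C3 rises to a double bond. What about the two oxygen atoms? The carbonyl oxygen stays on C1 and the hydroxyl group stays on C4, and every hydrogen stays on the atom that bears it in the drawing. You can say it this way: C4 and its hydroxyl group leave C7 and become bonded to C1, while C1 parts from C3.

How many atoms take part in that exchange of partners? At the saddle point, the reacting atoms C1, C3, C7 and C4 form a ring of four atoms. And what is new on the right-hand side? The one chain has become two molecules. The new bond gives glycolaldehyde, where C1 now bears C4 in place of C3. The new double bond gives isobutene, with C3 as its methylene end and both methyl groups on C7.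

Counted from the minimum at the reactant end of the path: electronic energies, gas phase, geometries from B3LYP-D3(BJ)/def2-SVP throughout. +1.0 kcal/mol: by so much this step's barrier moves from M06-2X/def2-TZVP, 79.0 kcal/mol, to ωB97M-V/def2-TZVP, 80.0 kcal/mol. Eight of ten of the 413 steps of its class computed alike show a move between -0.9 kcal/mol and +1.7 kcal/mol, with a median of +0.6 kcal/mol: this step lies inside that span. The barrier at M06-2X/def2-TZVP with the class's median added came within 1.5 kcal/mol of the barrier at ωB97M-V/def2-TZVP in eight of ten or more of these steps: allow for as much on a next step of the class. This step's own sum, 79.6 kcal/mol, misses its barrier at ωB97M-V/def2-TZVP by 0.4 kcal/mol: within the allowance; with nothing added the two barriers lie 1.0 kcal/mol apart; this step is itself among the 413 steps counted.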